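Put yourself in the forecaster's seat with nothing but two drawings in front of you. Its first thought was that the methoxy oxygen would have to leave one carbon for its neighbour while the small ring comes open. Here is what it was looking at: the reactant `[H]/N=[C:3]1\[CH2:9][CH:5]1[O:6]C` and the product `[H]/N=[C:3](/[O:6]C)[CH:5]=[CH2:9]`.

Read the drawings yourself before we go on. In the reactant, C3, C9 and C5 make up a three-membered ring. C3 carries the double bond to nitrogen, C5 carries the methoxy oxygen O6, and C9 is a methylene group. In the product the ring is gone. O6 is attached to C3, and C5 and C9 are joined by a double bond. What has to change between the two pictures? C3-O6 forms, C3-C9 breaks, C5-O6 breaks, and C5-C9 rises to a double bond.

How did the reasoning run? The forecaster reasoned that C3 is electrophilic, so that a lone pair on oxygen could reach for it as the ring bond to C9 gives up. It thought that the electrons of that ring bond would go toward C5 and C9 to build the double bond. The forecaster judged the product to be considerably more stable than the reactant, since it expected the opening of the ring, the new conjugation and the placing of oxygen on a carbon that also bears nitrogen all to help. Such a gain in energy should pull the transition state toward the reactant side. The forecaster argued that three bonds changing at once would demand much reorganisation, and it concluded that the transition state would be central.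

And the barrier? The forecaster pictured an alkoxy group bridging two carbons as a costly arrangement, in which oxygen would have to keep partial bonds to both C3 and C5. From that it expected a barrier of some height, one that it thought would stop short of the extreme. For the geometry, the forecaster assumed that the oxygen would sit roughly between its two carbons. The forming bond to C3 should then be long, and it expected the breaking bond to C5 to be stretched but the shorter of the two.

The RGD1 data set reports no path followed from this saddle point at a DFT level; it assigned the saddle point to this reaction with a trained classifier. The saddle point and the energies are the set's: electronic energies at B3LYP-D3/TZVP in the gas phase, each side as the set optimised it. Ours, at B3LYP-D3(BJ)/def2-SVP on the set's geometries, are the bond orders (Wiberg, IAO basis) and the IAO charges.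

Now look at the saddle point, where the reacting atoms form a ring of four atoms. Where does the oxygen stand with respect to its new partner? The optimised structure has C3-O6 measuring 2.31 Å at the transition state. On that distance: the forecast of 2.05 Å for C3-O6 is 0.26 Å shorter than the calculated value. Turn next to the bond that the oxygen gives up, and you find C5-O6 measuring 1.80 Å. The forecast of 1.92 Å for C5-O6 is 0.12 Å longer than the calculated value and counts as a hit.

How far has each bond come in this one picture? The bond orders speak to that: C3-O6 stands at 11% of its change in bond order, and C5-O6 stands at 59% of its change in bond order. For the ring bond, C3-C9 stands at 83% of its change in bond order. The average over them is what you want next: the three forming and breaking bonds have made 51% of their change in bond order on average. As to where the transition state lies between the two sides, the blind forecast that the transition state would be central holds: this is a central transition state.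

That leaves the energies. For the step as a whole the calculation finds a -35.8 kcal/mol reaction energy. The way back from the product meets a reverse barrier of 87.6 kcal/mol above the product. How high is the climb in the forward direction? It comes out as a barrier of 51.7 kcal/mol above the reactant. Set against that value, the blind forecast of 36.0 kcal/mol for the barrier lies 15.7 kcal/mol under the calculated value.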